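For the step `CO[c:4]1[cH:5][cH:8]o[cH:9]1.CC[CH:6]=[O:2]>>CC[C@H:6]1[C@@H:8]2O[C@@H:9]([C:4](OC)=[CH:5]2)[O:2]1`, which bonds change between which atoms, and what barrier does the calculation give?

The furan `CO[c:4]1[cH:5][cH:8]o[cH:9]1` carries a methoxy group on C4, and C4 is bonded to C5 and C9. C8 and C9 are the two ring carbons bonded to the furan oxygen; C5, C8 and C9 each bear one hydrogen. Propanal `CC[CH:6]=[O:2]` carries an ethyl group and one hydrogen on its carbonyl carbon C6, which is double-bonded to O2. The step drawn here, read from left to right, is a hetero-Diels-Alder reaction of a diene with a heterodienophile.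

The diene is the carbon chain C8, C5, C4, C9 of the furan, written with double bonds at C8-C5 and C4-C9 and a single bond at C5-C4. The heterodienophile is the carbonyl group of propanal. The methoxy-bearing C4 stands next to C9, the atom that takes O2, and two bonds from C8, the atom that takes C6. Two bonds form in this step: C8-C6 and C9-O2. C6-O2 drops to a single bond, C8-C5 drops to a single bond, C4-C9 drops to a single bond, and C5-C4 rises to a double bond. At the transition state the reacting atoms form a ring of six atoms, and the transition state is endo.

The product `CC[C@@H:6]1[O:2][C@H:9]2O[C@@H:8]1[CH:5]=[C:4]2OC` is bicyclic: the furan oxygen now bridges C8 and C9, and a new five-membered ring runs through that oxygen, C8, C6, O2 and C9. C6 now bears the ethyl group, one hydrogen, C8 and O2, and the methoxy group sits on the new double bond at C4.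

The geometries come from B3LYP-D3(BJ)/def2-SVP; the barriers, electronic energies in the gas phase, count from the separated molecules. This step's barrier is 27.4 kcal/mol at M06-2X/def2-TZVP and 26.4 kcal/mol at ωB97M-V/def2-TZVP: it moves by -1.0 kcal/mol. Of its class 638 steps are computed alike: for them that move has a median of -0.2 kcal/mol, and eight of ten lie between -1.2 kcal/mol and +0.8 kcal/mol: this step lies inside that span. Between M06-2X/def2-TZVP and ωB97M-V/def2-TZVP the class's median move is small, -0.2 kcal/mol: on a next step of this class computed alike it is the allowance that counts: 1.0 kcal/mol around the barrier at M06-2X/def2-TZVP with the median added, as in eight of ten or more of these steps. Held against this step: the sum, 27.2 kcal/mol, lies 0.8 kcal/mol from the barrier at ωB97M-V/def2-TZVP, 26.4 kcal/mol: inside the allowance.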